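`Cl[C:6]1=[CH:7]C[CH:4]=[CH:1]1.O=C[C:2](Br)=[CH2:8]`

Picture somebody who is handed two drawings and nothing else. The forecaster thought at once of a ring closure in a single step, with a four-carbon unit of one molecule adding across the carbon-carbon double bond of the other. The forecaster reasoned that the alkene partner would be the electron-hungry one, since an aldehyde group and a bromine share one of its carbons. To the forecaster the ring with the chlorine would be a donor of middling strength, and it thought that the chlorine on C6 should block neither end of the four-carbon unit.

What about the two new bonds? The forecaster expected them to be very unequal at the saddle point. It reasoned that C8 would be the reactive and open end of the alkene, so that its bond to C4 should be the shorter one. It thought that C2 would be shielded by its two groups and would ask for bonding later, so that its distance to C7 should stay much longer. The forecaster argued that the bromine would cost some room, so the barrier should lie a little above that of an enal without it. The forecaster concluded that the transition state should be early, since it expected a large release of energy and bonds that would still be long.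

Now let us name things properly. In what comes next, partner A is `Cl[C:6]1=[CH:7]C[CH:4]=[CH:1]1`, which bears C1, C4, C6 and C7, and partner B is `[CH2:8]=[C:2](Br)C=O`, which bears C2 and C8. You can read the rest off the drawings: C7-C2 forms and C4-C8 forms, C6-C1 rises to a double bond, and C7-C6, C1-C4 and C2-C8 each drop to a single bond. The whole change is `Cl[C:6]1=[CH:7]C[CH:4]=[CH:1]1.O=C[C:2](Br)=[CH2:8]>>O=C[C@@:2]1(Br)[C@H:7]2C[C@H:4]([CH:1]=[C:6]2Cl)[CH2:8]1`. At the transition state the reacting atoms make a ring of six atoms, and the arrangement is exo, with the aldehyde carbonyl group s-cis to the reacting C2-C8 double bond.

Where do the two carbon-carbon contacts stand at the saddle point? Take the substituted end of the alkene to begin with. The optimised structure has C7-C2 at 2.73 Å at the transition state. The forecast of 2.68 Å for C7-C2 came out 0.05 Å too short, which counts as a hit. Then look at the methylene end, where the same structure has C4-C8 at 1.98 Å. For this contact, the forecast of 2.12 Å for C4-C8 came out 0.14 Å too long, which counts as a hit. If you ask what the atoms are doing as they cross the top, the vibration gives the answer: there is a single imaginary frequency of 459i cm-1, and of the stretching of the two forming bonds in the imaginary mode, C4-C8 makes up 90%.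

How much does the crossing cost? A word on conventions is needed before any energy appears: energies are given in electronic energy at ωB97M-V/def2-TZVP//B3LYP-D3(BJ)/def2-SVP in the gas phase, unless something else is named, and a barrier is counted from the separated molecules. You can split the cost into the bending of each molecule and what the bent molecules get back from one another. The bending takes 13.5 kcal/mol of electronic energy to distort partner A into its transition-state shape at B3LYP-D3(BJ)/def2-SVP in the gas phase. It also takes 10.4 kcal/mol of electronic energy to distort partner B into its transition-state shape at B3LYP-D3(BJ)/def2-SVP in the gas phase. Against these stands an electronic interaction energy of -19.6 kcal/mol between the two distorted partners at the transition state at B3LYP-D3(BJ)/def2-SVP in the gas phase. Now go through the functionals one by one: with the saddle point and the minima on both sides kept as optimised at B3LYP-D3(BJ)/def2-SVP, the barrier in electronic energy above the separated molecules in the gas phase comes to 4.4 kcal/mol at B3LYP-D3(BJ)/def2-SVP, 8.8 kcal/mol at B3LYP-D3(BJ)/def2-TZVP, 8.1 kcal/mol at M06-2X/6-31G(d), 5.7 kcal/mol at PBE0-D3(BJ)/def2-TZVP and 12.1 kcal/mol at ωB97M-V/def2-TZVP. On the height of the barrier, the blind forecast of 15.0 kcal/mol for the barrier in electronic energy above the separated molecules at ωB97M-V/def2-TZVP//B3LYP-D3(BJ)/def2-SVP in the gas phase came out 2.9 kcal/mol too high. The far side of the hill is a -31.5 kcal/mol reaction energy in electronic energy between the separate, relaxed molecules of the two sides at ωB97M-V/def2-TZVP//B3LYP-D3(BJ)/def2-SVP in the gas phase.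

One question is left. How far along is the bonding when the top is reached? For that you need to know what is being counted: the charges are IAO charges and the bond orders are of Wiberg's kind, in the IAO basis, at B3LYP-D3(BJ)/def2-SVP. In these terms C4-C8 stands at 51% of its change in bond order at the transition state, while C7-C2 stands at 18% of its change in bond order. Averaging over both, the two forming bonds have made 34% of their change in bond order on average. Electrons have moved between the molecules too, and partner A has given up 0.18 e of charge at the transition state. That brings us to the place of the saddle point on the path: the blind forecast that the transition state would be early holds: the saddle point is early.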